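How high is the barrier for this step, and how far does the number differ from one level of theory to the next?

Let us begin with what the drawing tells us, and take the energies afterwards. The step is `COc1ccc([C@:3]2(C)[CH:8]=[CH:5][CH2:2][S:1]2(=O)=O)cc1>>COc1ccc(/[C:3](C)=[CH:8]/[CH:5]=[CH2:2])cc1.O=[S:1]=O`. Look at the five-membered ring on the left. S1 carries two oxygens and is bonded to two carbons. One is C2, a methylene carbon. The other is C3, which carries a methyl group and a para-methoxyphenyl group. The remaining ring atoms, C8 and C5, share the double bond, with C8 bonded to C3 and C5 bonded to C2. On the right, C3-S1 and C2-S1 break, and S1 leaves with its two oxygens. C3-C8 rises to a double bond, C5-C2 rises to a double bond, and C8-C5 drops to a single bond.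

As drawn, from left to right, this step is a cheletropic loss of sulfur dioxide from a 3-sulfolene to a diene.

Two questions are open. How high is the saddle point between these two sides, and how far does its height differ from level to level? The saddle point and the minima on both sides were optimised at B3LYP-D3(BJ)/def2-SVP, and every other level is a single point on those geometries. Energies are given in electronic energy at B3LYP-D3(BJ)/def2-SVP in the gas phase, unless something else is named, and a barrier is counted from the reactant at its lowest located minimum.

The calculation gives a 17.2 kcal/mol barrier in electronic energy above the reactant at its lowest located minimum at B3LYP-D3(BJ)/def2-SVP in the gas phase. For the two sides, it has a reaction energy of 6.6 kcal/mol in electronic energy between the separate, relaxed molecules of the two sides at B3LYP-D3(BJ)/def2-SVP in the gas phase.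

What does the dispersion term do to that barrier? At B3LYP-D3(BJ)/def2-SVP, in electronic energy, the D3(BJ) dispersion term raises the barrier, counted from the reactant at its lowest located minimum, by 1.1 kcal/mol.

What stands there with the same basis set and that term left out? This single point has a 16.1 kcal/mol barrier in electronic energy above the reactant at its lowest located minimum at B3LYP/def2-SVP//B3LYP-D3(BJ)/def2-SVP in the gas phase. Its counterpart for the two sides is a reaction energy of -4.2 kcal/mol in electronic energy between the separate, relaxed molecules of the two sides at B3LYP/def2-SVP//B3LYP-D3(BJ)/def2-SVP in the gas phase.

What happens with another basis set? Here the step has an 18.1 kcal/mol barrier in electronic energy above the reactant at its lowest located minimum at B3LYP/6-31G(d)//B3LYP-D3(BJ)/def2-SVP in the gas phase. Between the two sides stands a reaction energy of -2.1 kcal/mol in electronic energy between the separate, relaxed molecules of the two sides at B3LYP/6-31G(d)//B3LYP-D3(BJ)/def2-SVP in the gas phase. Going from B3LYP-D3(BJ)/def2-SVP to B3LYP/6-31G(d)//B3LYP-D3(BJ)/def2-SVP, in electronic energy in the gas phase, moves the barrier, counted from the reactant at its lowest located minimum, by 1.0 kcal/mol, which counts as about the same.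

And with a further basis set, the dispersion term back in place? This single point yields a 20.8 kcal/mol barrier in electronic energy above the reactant at its lowest located minimum at B3LYP-D3(BJ)/def2-TZVP//B3LYP-D3(BJ)/def2-SVP in the gas phase. The two sides come to a reaction energy of 8.5 kcal/mol in electronic energy between the separate, relaxed molecules of the two sides at B3LYP-D3(BJ)/def2-TZVP//B3LYP-D3(BJ)/def2-SVP in the gas phase. Going from B3LYP-D3(BJ)/def2-SVP to B3LYP-D3(BJ)/def2-TZVP//B3LYP-D3(BJ)/def2-SVP, in electronic energy in the gas phase, raises the barrier, counted from the reactant at its lowest located minimum, by 3.6 kcal/mol.

Two levels remain. The next single point has a 29.1 kcal/mol barrier in electronic energy above the reactant at its lowest located minimum at M06-2X/def2-TZVP//B3LYP-D3(BJ)/def2-SVP in the gas phase. For the two sides we find a reaction energy of 13.4 kcal/mol in electronic energy between the separate, relaxed molecules of the two sides at M06-2X/def2-TZVP//B3LYP-D3(BJ)/def2-SVP in the gas phase. Going from B3LYP-D3(BJ)/def2-SVP to M06-2X/def2-TZVP//B3LYP-D3(BJ)/def2-SVP, in electronic energy in the gas phase, raises the barrier, counted from the reactant at its lowest located minimum, by 11.9 kcal/mol.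

One level is left. On the same geometries, the step has a 26.8 kcal/mol barrier in electronic energy above the reactant at its lowest located minimum at ωB97X-D/def2-SVP//B3LYP-D3(BJ)/def2-SVP in the gas phase. The two sides stand at a reaction energy of 10.6 kcal/mol in electronic energy between the separate, relaxed molecules of the two sides at ωB97X-D/def2-SVP//B3LYP-D3(BJ)/def2-SVP in the gas phase. Going from B3LYP-D3(BJ)/def2-SVP to ωB97X-D/def2-SVP//B3LYP-D3(BJ)/def2-SVP, in electronic energy in the gas phase, raises the barrier, counted from the reactant at its lowest located minimum, by 9.6 kcal/mol.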